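`Fc1cc(F)cc([N+:9]([BH3-:6])=[CH2:3])c1>>Fc1cc(F)cc([N:9]([BH2:6])[CH3:3])c1`

`COc1ccc([N+:9]([BH3-:6])=[CH2:3])cc1>>COc1ccc([N:9]([BH2:6])[CH3:3])cc1`

Taken from left to right as drawn, the one reaction is a hydride shift from boron to carbon in the Lewis adduct of a borane and an imine and so is the other.

Same core in the 3,5-difluorophenyl member and the 4-methoxyphenyl member: N9 carries B6 and the methylene carbon C3, and H6 is one of the three hydrogens on B6. Left-hand side of each: one molecule, with N9 double-bonded to C3 and single-bonded to B6, a formal plus charge on N9 and a formal minus charge on B6. Right-hand side of each: one neutral molecule with no formal charges, two hydrogens on B6, and C3 as a methyl carbon with the former H6 among its three hydrogens. New on the right is the H6-C3 bond. Gone is the B6-H6 bond. C3-N9 drops to a single bond. The one change between members is the aryl group on N9: 3,5-difluorophenyl in one, 4-methoxyphenyl in the other. On both sides of each reaction, a ring carbon of that group is bonded directly to N9, an atom whose bonds change. In the 3,5-difluorophenyl member, the two fluorine atoms stand on ring carbons two positions from that carbon. In the 4-methoxyphenyl member, the methoxy group stands on the ring carbon opposite it.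

Which member has the lower, that is the more negative, reaction energy is said only for differences above 1.0 kcal/mol; the same structures, optimised at B3LYP-D3(BJ)/def2-SVP, are used for both kinds of energy, and the harmonic frequencies come from that level; one definition serves both members: right-hand side less left-hand side, taken between the reactant and the product, each at its lowest located minimum; neither the level nor the medium changes: each number is a reaction energy at B3LYP-D3(BJ)/def2-SVP in the gas phase; in the free energies the temperature is 298.15 K and each molecule is an ideal gas at 1 atm.

In electronic energy the 3,5-difluorophenyl member shows a reaction energy of -33.8 kcal/mol, the 4-methoxyphenyl member one of -30.4 kcal/mol, so that the 3,5-difluorophenyl member lies 3.4 kcal/mol lower.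

The 3,5-difluorophenyl member has a reaction energy of -31.5 kcal/mol in free energy, the 4-methoxyphenyl member one of -28.4 kcal/mol; the two differ by 3.1 kcal/mol, with the 3,5-difluorophenyl member the lower.

Run the 4-methoxyphenyl member's reaction forwards and the 3,5-difluorophenyl member's backwards, on paper: the energy of that exchange is the 4-methoxyphenyl member's reaction energy less the 3,5-difluorophenyl member's.

As the kind of energy changes, the 3,5-difluorophenyl member's reaction energy shifts by +2.3 kcal/mol, the 4-methoxyphenyl member's by +2.0 kcal/mol; the difference between the two changes by 0.3 kcal/mol, from +3.4 kcal/mol to +3.1 kcal/mol.

For this class the count runs over 115 pairs, which draw on 80 reactions: one reaction energy shifts by 2.0 kcal/mol and a pair's difference by 0.6 kcal/mol (median sizes); in eight pairs out of ten the difference changes by 1.2 kcal/mol at most; a lower member is named in electronic energy in 79 pairs; in free energy that member stays lower in 63, gives way in none, and the call is too close in 16; this pair is part of that count.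

If the pair is a new one of this class, the difference in free energy can be put equal to the one in electronic energy, a rule that is off by 1.2 kcal/mol or less eight times out of ten; the lower member stays the lower in 63 of 79 pairs that can be ranked; for a single reaction energy the median shift is 2.0 kcal/mol, two times the difference's 0.6 kcal/mol or more; the accuracy of the harmonic treatment is not what these counts test.

The rule, applied to this pair, misses by 0.3 kcal/mol, within the 1.2 kcal/mol allowed; in electronic energy as in free energy, the lower reaction energy belongs to the 3,5-difluorophenyl member.

How often such an estimate holds was counted on some computed cases of the class; for further cases it may hold less often.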